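The reactant `[C@@H]1(O)[C@H](O[C@H](C1)n1c(=O)[nH]c(=O)c([C@@H](c2c(=O)n(c([c:6]c2OC[CH:1]=[CH2:2])C)C)c2c(O)cc(n(c2=O)C)C)c1)CO` has its radical centre at C6, a ring carbon flanked by the carbon bearing the allyl ether oxygen and the carbon bearing a methyl group. From that oxygen, the allyl group runs through a methylene group to C1, which is doubly bonded to the terminal carbon C2. In the product `Cc1cc(c(c(=O)n1C)[C@@H](c1c([nH]c(=O)n(c1)[C@@H]1O[C@H](CO)[C@@H](O)C1)=O)c1c(=O)n(C)c([c:6]2[C@@H:1](COc12)[CH2:2])C)O`, C1 is bonded to C6 and C2 is a methylene end bearing the radical. One bond forms, C1-C6, and C2-C1 drops to a single bond. The change drawn is a closure of a five-membered ring by an aryl radical on an allyl group.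

The forecaster reasoned that this aryl-type radical would be very reactive and poorly stabilised. The forecaster thought that reaching the attack geometry would require twisting the allyl group out of the ring plane and would give up some conjugation of the oxygen lone pair with the ring. Such twisting should supply the main part of the barrier. The forecaster expected an early transition state with a long forming C1-C6 bond somewhat compressed by the short tether.

Between the reacting carbons the calculation returns a C1-C6 separation of 2.40 Å at the saddle point, against a C1-C6 distance of 1.52 Å at the path's end. The blind forecast of 2.28 Å for C1-C6 in the transition state is 0.12 Å shorter than the calculated value. The alkene bond shows a C2-C1 length of 1.32 Å at the path's reactant end, a C2-C1 distance of 1.34 Å in the transition state and a C2-C1 distance of 1.48 Å at the product end of the path.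

For the energies, gas-phase electronic energy is meant, measured from the reactant-side minimum. The origin of geometries and energies is a neural network potential, OrbMol v2. The ring closure meets a 5.4 kcal/mol barrier. The blind guess of 5.0 kcal/mol for the barrier lies 0.4 kcal/mol under the calculated value. For the whole step the computation shows a reaction energy that comes to -35.4 kcal/mol between the path's two minima. The barrier belongs to a single starting conformer. The potential was fitted to ωB97M-V with def2-TZVPD.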